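Notes to self, starting with the groups at the reacting atoms, straight from the drawing: `O=C(C(F)(F)F)[C@@H:6]1O[CH2:4][CH:8]=[CH:7]1>>O=C(C(F)(F)F)[c:6]1o[cH:4][cH:8][cH:7]1.[H][H]`. As drawn, from left to right, this step is a loss of dihydrogen from a five-membered ring (a 1,4-elimination across the ring).

The reactant is a dihydrofuran carrying a trifluoroacetyl group. Going round its ring: C6, the oxygen, C4, C8, C7, and back to C6, which makes five ring atoms. C6 is a stereocentre and bears H6, the ring oxygen, C7 and the carbonyl carbon of the trifluoroacetyl group, so the ketone sits directly on this reacting carbon. The three fluorines sit on the next carbon along, two bonds from C6. C4 is a methylene carbon: it bears H4, a second hydrogen, the ring oxygen and C8. The ring oxygen is bonded to both C6 and C4, so it stands between the two carbons that give up hydrogen. C7 and C8 are the alkene carbons, each with one hydrogen; C7 is the neighbour of C6, and C8 the neighbour of C4. The drawing has no formal charges, and the left side holds one molecule, the right side two.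

Now the changes. One bond forms: H6-H4, which joins the hydrogen from C6 to the hydrogen from C4. Two bonds break: H6-C6 and C4-H4. Three ring bonds change order in the same step: C6-C7 rises to a double bond, C8-C4 rises to a double bond, and C7-C8 drops to a single bond. No bond of the trifluoroacetyl group is on the list of changes.

The new ring is a furan. C6 now bears the ring oxygen, C7 and the carbonyl carbon, and it is no longer a stereocentre; C4 now bears one hydrogen.

In this class one molecule passes through the saddle point; level, geometries and harmonic frequencies: B3LYP-D3(BJ)/def2-SVP; an ideal gas, 298.15 K, 1 atm; barriers count from the reactant at its lowest located minimum. The Gibbs free energy of activation is the electronic barrier plus the changes in zero-point energy and thermal enthalpy, plus the entropy term, which is minus the temperature times the change in entropy. A correction of -4.4 kcal/mol leads from 50.4 kcal/mol in electronic energy to 46.0 kcal/mol in free energy. 159 reactions counted for the class: a median correction of -4.1 kcal/mol, four in five between -4.8 kcal/mol and -3.7 kcal/mol; here it lies inside that range. Among these reactions a correction of -4.1 kcal/mol brought the electronic barrier to the one in free energy, within a margin of 0.7 kcal/mol, in at least four cases in five. For this reaction the median correction gives 46.3 kcal/mol, the computed barrier 46.0 kcal/mol: a gap of 0.3 kcal/mol, inside the margin.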